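`[Rh+2:6]<-1<-2<-3<-4(<-[c-]5(C)[c]4(C)[c]1(C)[c]2(C)[c]35C)(<-[n:2]1c(cnc(c1N1CCN(C(C2CC2)=O)[C@@H](C1)C)C#N)-c1cnn([cH:1]1)C)[O:3]C(C)=[O:5]`

Our organic partner is a pyrazine carrying a pyrazole, a cyano group and a piperazine, and it sits on rhodium through the ring nitrogen N2. `[Rh+2:6]<-1<-2<-3<-4(<-[c-]5(C)[c]4(C)[c]1(C)[c]2(C)[c]35C)(<-[n:2]1c(cnc(c1N1CCN(C(C2CC2)=O)[C@@H](C1)C)C#N)-c1cnn([cH:1]1)C)[O:3]C(C)=[O:5]>>[Rh+2:6]<-1<-2<-3<-4<-5(<-[c]6([c-]2([c]5(C)[c]4([c]63C)C)C)C)(<-[O:3]=C(C)[OH:5])[c:1]2n(ncc2-c2[n:2]1c(N1C[C@@H](C)N(CC1)C(C1CC1)=O)c(C#N)nc2)C` The piperazine has a methyl group on one ring carbon, and its far nitrogen is capped as an amide of cyclopropanecarboxylic acid. The pyrazole hangs on the pyrazine carbon next to N2, and its own ring nitrogen beside C1 bears a methyl group. The step is a carbon-hydrogen cleavage at rhodium in which a bound carboxylate takes the hydrogen. At the start Rh6 holds pentamethylcyclopentadienyl and acetate. Behind geometries and energies stands a neural network potential, OrbMol v2. In the drawing Rh6-C1 and H1-O5 form while C1-H1 breaks. Acetate touches the metal through O3, and O5 is its free oxygen. In the final structure, Rh6, N2, the linking carbons and C1 make up one chelate ring, and acetic acid stays on the metal through O3. The system is a singly charged cation, computed without a counterion.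

The drawing leaves us several questions. How far from the metal does C1 begin? At the transition state, is the hydrogen nearer C1 or nearer O5, and does it travel in a straight line? What happens to the contact at O3? What angles does the new chelate take?

At the start C1 is within reach of Rh6, a contact that is not drawn. Rh6-C1 goes from 2.64 Å at the start to 2.24 Å in the transition state and to 2.02 Å at the end. C1-H1 is 1.08 Å at the start and 1.33 Å at the transition state. H1-O5 goes from 1.29 Å in the transition state to 0.98 Å at the end. At the saddle point the angle C1-H1-O5 comes to 174°. Rh6-O3 runs from 2.07 Å through 2.12 Å in the transition state to 2.19 Å. The angle N2-Rh6-C1 is 76° at the saddle point and 77° at the end. The angle O3-Rh6-C1 measures 93° in the transition state.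

Now we turn to the energies, and first we fix what they include. Opening the carboxylate chelate comes before this step and is not in the barrier. OrbMol v2 approximates ωB97M-V/def2-TZVPD; a small network taught at that level on similar steps corrected its electronic energies. Electronic energies include no zero-point energy, while a hydrogen moves in this step. Numbers mean gas-phase electronic energy, counted from the starting minimum. Our profile climbs to a saddle point 8.2 kcal/mol above the start. The path was followed from a single initial conformer. The end lies 5.8 kcal/mol below the start.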